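`COC(=O)[C:3]1=[C:8](N(C)C(C)=O)[N:7](C)[C:5](=[O:10])[C:6]1=[O:9]>>COC(=O)[C:3](/[C:8](N(C)C(C)=O)=[N:7]/C)=[C:6]=[O:9].[C-:5]#[O+:10]`

`COC(=O)[C:3]1=[C:8](C(F)(F)F)[N:7](C)[C:5](=[O:10])[C:6]1=O>>COC(=O)[C:3](/[C:8](C(F)(F)F)=[N:7]/C)=[C:6]=O.[C-:5]#[O+:10]`

Read from left to right, both reactions drawn here are of one class: each is a loss of carbon monoxide from a pyrrole-2,3-dione to an imidoylketene.

The single change between the two structures is the group on C8: an acetyl(methyl)amino group in the acetyl(methyl)amino member, a trifluoromethyl group in the trifluoromethyl member. Each reactant is a five-membered ring with one nitrogen atom and two adjacent carbonyl groups. Going round the ring, the atoms are C3, C8, N7, C5 and C6, and a double bond joins C3 to C8. N7 bears a methyl group, C3 bears a methyl ester group, O10 is the carbonyl oxygen on C5, and C6 carries the other carbonyl oxygen. In both members, N7-C5 and C5-C6 break, no new bond forms between separate atoms, and the ring opens. In the same step, N7-C8 rises to a double bond, C3-C8 drops to a single bond, C6-C3 rises to a double bond, and the C5-O10 double bond becomes a triple bond. C8 breaks no bond of its own; it stands next to N7, which loses its bond to C5. The products are carbon monoxide, made up of C5 and O10, and an open-chain imidoylketene. In the imidoylketene, C3 keeps the ester group and is doubly bonded to C6, and C8 keeps the changed group and is doubly bonded to N7.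

Each structure is the one optimised at B3LYP-D3(BJ)/def2-SVP, whatever the level of its energy; a gap is called only where it is larger than 1.0 kcal/mol; for either member a barrier is the height above the reactant at its lowest located minimum; the kind of energy and the medium stay the same throughout: electronic energy, in the gas phase.

At B3LYP/def2-SVP, the acetyl(methyl)amino member has a barrier of 45.3 kcal/mol and the trifluoromethyl member one of 43.8 kcal/mol, a gap of 1.5 kcal/mol with the trifluoromethyl member as the lower.

The acetyl(methyl)amino member comes to a barrier of 44.1 kcal/mol at B3LYP-D3(BJ)/def2-SVP, the trifluoromethyl member to one of 43.3 kcal/mol; the gap, 0.8 kcal/mol, is too close to call.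

The barriers move by -1.2 kcal/mol for the acetyl(methyl)amino member and by -0.5 kcal/mol for the trifluoromethyl member between B3LYP/def2-SVP and B3LYP-D3(BJ)/def2-SVP; with its sign, as the trifluoromethyl member's barrier less the acetyl(methyl)amino member's, the gap reads -1.5 kcal/mol and then -0.8 kcal/mol: a move of 0.7 kcal/mol.

Among 202 counted pairs that 139 reactions of the class form, the median size of a barrier's move is 0.6 kcal/mol, that of a gap's move 0.2 kcal/mol; 0.3 kcal/mol or less holds for eight of ten gaps; counted over the 143 pairs whose gap is called at B3LYP/def2-SVP: the same order at B3LYP-D3(BJ)/def2-SVP in 136, the other order in none, too close to call in 7; this pair is one of those counted.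

If a further pair of this class is in question, carry the gap over from B3LYP/def2-SVP to B3LYP-D3(BJ)/def2-SVP unchanged and allow 0.3 kcal/mol, which covers eight cases of ten; a single barrier is another matter: its median move, 0.6 kcal/mol, is at least twice the gap's, 0.2 kcal/mol; the 0.3 kcal/mol comes from the spread of the gaps' moves and holds nothing of the error of either level.

With 0.7 kcal/mol, the move of this pair's gap lies beyond the 0.3 kcal/mol that eight of ten keep; and the order that is called at B3LYP/def2-SVP cannot be called at B3LYP-D3(BJ)/def2-SVP.

How often such an estimate holds was counted on some computed cases of the class; for further cases it may hold less often.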